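`COc1ccc([C:3](=[O:2])/[CH:9]=[C:7](/C(F)(F)F)[O:5][SiH3:4])cc1`

Notes on the silyl step. C3 carries the methoxyphenyl ring and the carbonyl oxygen O2. C7 carries the trifluoromethyl group and O5, and O5 carries the silyl group through its silicon, Si4. C9 bears one hydrogen and links C3 to C7, so the two oxygens sit on the ends of one three-carbon chain.

The reaction as drawn: `COc1ccc([C:3](=[O:2])/[CH:9]=[C:7](/C(F)(F)F)[O:5][SiH3:4])cc1>>COc1ccc(/[C:3]([O:2][SiH3:4])=[CH:9]/[C:7](C(F)(F)F)=[O:5])cc1`.

As drawn, from left to right, this step is a 1,5-shift of a silyl group between the two oxygens of a silyl enol ether of a 1,3-dicarbonyl compound.

From the drawing, O2-Si4 forms and O5-Si4 breaks, while O2-C3 drops to a single bond, C3-C9 rises to a double bond, C9-C7 drops to a single bond and C7-O5 rises to a double bond.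

From these structures one would expect a single concerted move with no base needed. The forecaster pictured silicon held by both oxygens at the transition state. It reasoned that the cis skeleton should keep O2 and O5 close. It thought a compact silyl group bearing only hydrogens would expand its coordination readily. The barrier should then stay below that of a hydrogen shift that would have to break a covalent bond.

For the two ends, the forecaster reasoned that the aryl ketone of the reactant should be stabilized by the methoxyphenyl ring. It argued that a carbonyl on C7 next to the trifluoromethyl group would be electronically impoverished. The styrene-type enol ether of the product was thought to recover only part of that loss. The forecaster concluded that the reactant should be the more stable isomer and that the step should run uphill.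

How high is the saddle point?

Energies are given in electronic energy at ωB97M-V/def2-TZVP//B3LYP-D3(BJ)/def2-SVP in the gas phase, unless something else is named, and a barrier is counted from the reactant at its lowest located minimum.

The calculation gives a barrier of 6.2 kcal/mol in electronic energy above the reactant at its lowest located minimum at ωB97M-V/def2-TZVP//B3LYP-D3(BJ)/def2-SVP in the gas phase.

The blind forecast of 17.0 kcal/mol for the barrier in electronic energy above the reactant at its lowest located minimum at ωB97M-V/def2-TZVP//B3LYP-D3(BJ)/def2-SVP in the gas phase came out 10.8 kcal/mol too high.

With zero-point energy the step has a barrier of 6.0 kcal/mol in electronic energy with zero-point energy above the reactant at its lowest located minimum at ωB97M-V/def2-TZVP//B3LYP-D3(BJ)/def2-SVP in the gas phase. Enthalpy comes next, with a barrier of 5.5 kcal/mol in enthalpy above the reactant at its lowest located minimum at ωB97M-V/def2-TZVP//B3LYP-D3(BJ)/def2-SVP in the gas phase. The harmonic treatment brings a barrier of 7.3 kcal/mol in free energy (harmonic, 1 atm) above the reactant at its lowest located minimum at ωB97M-V/def2-TZVP//B3LYP-D3(BJ)/def2-SVP in the gas phase. At the geometry method, going from electronic energy to free energy (harmonic, 1 atm) at B3LYP-D3(BJ)/def2-SVP in the gas phase raises the barrier, counted from the reactant at its lowest located minimum, by 1.1 kcal/mol. Treating the low modes after Grimme brings a barrier of 6.7 kcal/mol in free energy (low modes after Grimme, 1 atm) above the reactant at its lowest located minimum at ωB97M-V/def2-TZVP//B3LYP-D3(BJ)/def2-SVP in the gas phase.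

A standard state is the reference a free energy is counted at: for dissolved species a fixed concentration, where a gas has a fixed pressure.

The concentration convention comes with a barrier of 7.3 kcal/mol in free energy (harmonic, 1 M) above the reactant at its lowest located minimum at ωB97M-V/def2-TZVP//B3LYP-D3(BJ)/def2-SVP in the gas phase. With the Grimme treatment it comes with a barrier of 6.7 kcal/mol in free energy (low modes after Grimme, 1 M) above the reactant at its lowest located minimum at ωB97M-V/def2-TZVP//B3LYP-D3(BJ)/def2-SVP in the gas phase.

Now where the step leads. The path ends on a reaction energy in electronic energy between the minima at the two ends of the path at ωB97M-V/def2-TZVP//B3LYP-D3(BJ)/def2-SVP in the gas phase that comes to 1.6 kcal/mol. The geometry method gives a reaction energy in electronic energy between the minima at the two ends of the path at B3LYP-D3(BJ)/def2-SVP in the gas phase that comes to 0.9 kcal/mol. The separated species give a reaction energy in electronic energy between the separate, relaxed molecules of the two sides at ωB97M-V/def2-TZVP//B3LYP-D3(BJ)/def2-SVP in the gas phase that comes to 1.1 kcal/mol. The blind forecast of 3.0 kcal/mol for the reaction energy in electronic energy between the separate, relaxed molecules of the two sides at ωB97M-V/def2-TZVP//B3LYP-D3(BJ)/def2-SVP in the gas phase came out 1.9 kcal/mol too high, which counts as a hit.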